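In `Brc1ccc([C@@H:5]2[CH:8]=[CH:2][CH:9]=[CH:3]2)cc1` the saturated ring carbon C5 carries two things: the hydrogen H5 and the para-bromophenyl group. Its ring neighbours are C8 and C3, the two ends of the diene that runs C8, C2, C9, C3 through the five-membered ring. The bromine stands at the opposite end of the benzene ring, away from the reacting atoms. In the product `Brc1ccc([C:5]2=[CH:8][CH:2]=[CH:9][CH2:3]2)cc1` the hydrogen sits on C3. H5-C5 breaks and H5-C3 forms. C5-C8 rises to a double bond, C8-C2 drops to a single bond, C2-C9 rises to a double bond and C9-C3 drops to a single bond. C5 thereby joins the diene with its aryl group, and C3 becomes the saturated ring carbon.

From the structures alone, the forecaster reasoned that the ring keeps C5 and C3 close together, so that the hydrogen could bridge them at small geometric cost. It reasoned that the carbon giving up H5 would take on some radical or delocalised character at the saddle point. The aryl group next to the breaking bond was expected to stabilise that character, and the barrier should then lie below that of the unsubstituted ring. For the reaction energy, the forecaster argued that the aryl ring would conjugate with the diene only in the product. The product was therefore expected to be the more stable isomer, and the distant bromine should add hardly anything.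

Before any energy, the convention: what follows is electronic energy at ωB97M-V/def2-TZVP on geometries from B3LYP-D3(BJ)/def2-SVP in the gas phase wherever nothing else is named, with each barrier counted from the reactant at its lowest located minimum. For the hydrogen shift the calculation finds a barrier in electronic energy above the reactant at its lowest located minimum at ωB97M-V/def2-TZVP//B3LYP-D3(BJ)/def2-SVP in the gas phase that comes to 24.3 kcal/mol. The blind forecast of 23.0 kcal/mol for the barrier in electronic energy above the reactant at its lowest located minimum at ωB97M-V/def2-TZVP//B3LYP-D3(BJ)/def2-SVP in the gas phase came out 1.3 kcal/mol too low, which counts as a hit. The energy change across the step is a -4.9 kcal/mol reaction energy in electronic energy between the separate, relaxed molecules of the two sides at ωB97M-V/def2-TZVP//B3LYP-D3(BJ)/def2-SVP in the gas phase. On this second quantity, the blind forecast of -4.0 kcal/mol for the reaction energy in electronic energy between the separate, relaxed molecules of the two sides at ωB97M-V/def2-TZVP//B3LYP-D3(BJ)/def2-SVP in the gas phase came out 0.9 kcal/mol too high, which counts as a hit.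

The starting point of the count is the next thing to vary. Following the path back from the saddle point leads to a barrier in electronic energy above the minimum at the reactant end of the path at ωB97M-V/def2-TZVP//B3LYP-D3(BJ)/def2-SVP in the gas phase that comes to 24.3 kcal/mol.

Next the level of theory is varied on fixed geometries: keeping the structures of the saddle point and of the minima on both sides as B3LYP-D3(BJ)/def2-SVP gave them, the barrier in electronic energy above the reactant at its lowest located minimum in the gas phase is 23.2 kcal/mol at B3LYP-D3(BJ)/def2-SVP, 24.5 kcal/mol at B3LYP-D3(BJ)/def2-TZVP, 22.6 kcal/mol at M06-2X/def2-TZVP, 23.3 kcal/mol at ωB97X-D/def2-SVP and 24.3 kcal/mol at ωB97M-V/def2-TZVP. Against the level of the geometries, in electronic energy in the gas phase, the change from B3LYP-D3(BJ)/def2-SVP to B3LYP-D3(BJ)/def2-TZVP//B3LYP-D3(BJ)/def2-SVP raises the barrier, counted from the reactant at its lowest located minimum, by 1.2 kcal/mol. With another functional, in electronic energy in the gas phase, the change from B3LYP-D3(BJ)/def2-SVP to M06-2X/def2-TZVP//B3LYP-D3(BJ)/def2-SVP moves the barrier, counted from the reactant at its lowest located minimum, by 0.6 kcal/mol, which counts as about the same. In the small basis, in electronic energy in the gas phase, the change from B3LYP-D3(BJ)/def2-SVP to ωB97X-D/def2-SVP//B3LYP-D3(BJ)/def2-SVP moves the barrier, counted from the reactant at its lowest located minimum, by 0.0 kcal/mol, which counts as about the same.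

The medium comes at the end. For acetonitrile, going from the gas phase to a conductor-like polarizable continuum model of acetonitrile at B3LYP-D3(BJ)/def2-SVP, in electronic energy, lowers the barrier, counted from the reactant at its lowest located minimum, by 1.1 kcal/mol, and going from the gas phase to the SMD (solvation model based on density) continuum model of acetonitrile at B3LYP-D3(BJ)/def2-SVP, in electronic energy, lowers the barrier, counted from the reactant at its lowest located minimum, by 1.8 kcal/mol. For toluene, going from the gas phase to a conductor-like polarizable continuum model of toluene at B3LYP-D3(BJ)/def2-SVP, in electronic energy, moves the barrier, counted from the reactant at its lowest located minimum, by 0.6 kcal/mol, which counts as about the same, and going from the gas phase to the SMD (solvation model based on density) continuum model of toluene at B3LYP-D3(BJ)/def2-SVP, in electronic energy, moves the barrier, counted from the reactant at its lowest located minimum, by 0.8 kcal/mol, which counts as about the same.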